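Look at the drawing of the 4-bromophenyl member first: `Brc1ccc([C:7]([CH:10]=[C:9]=[O:4])=[O:5])cc1.C1C[C:1](=[O:3])C1>>Brc1ccc([C:7]2=[CH:10][C:9](=[O:4])[O:3][C:1]3(CCC3)[O:5]2)cc1`. On the left stands a ketene whose carbon C9 carries O4 and joins C10. C10 joins C7, the carbonyl carbon that bears O5 and the 4-bromophenyl ring. The partner is cyclobutanone, with its carbonyl carbon C1 and its oxygen O3. Two bonds form, O5-C1 and C9-O3, and a new ring closes across the ketone carbonyl, with C1 as the spiro centre. As drawn, C7-C10 rises to a double bond and O5-C7, C9-C10 and C1-O3 each drop to a single bond.

The second member keeps all of this and changes one thing: the group on C7 is a trifluoromethyl group, as in `[O:4]=[C:9]=[CH:10][C:7](=[O:5])C(F)(F)F`. The group stands on an atom with two bonds that change order, next to O5, which takes up a new bond, and two bonds along from C9, which takes up the other.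

The forecaster reasoned that O3 would attack C9 and that the barrier would go down as the chain grew poorer in electrons at C9. It reasoned that the trifluoromethyl group would pull electrons out of the whole chain and would give the starting molecule no extra stabilisation through conjugation. The 4-bromophenyl ring was thought to feed electrons into the acyl carbonyl. The forecaster expected that this conjugation would have to be partly given up on the way to the transition state. The forecaster concluded that the trifluoromethyl member would have the lower barrier, and it judged the size of the gap as well.

For the energies, the level is ωB97M-V/def2-TZVP//B3LYP-D3(BJ)/def2-SVP in the gas phase and the energies are given in electronic energy, unless something else is named; a barrier is counted from the separated molecules. The blind forecast that the trifluoromethyl member would have the lower barrier holds: the barrier in electronic energy above the separated molecules at ωB97M-V/def2-TZVP//B3LYP-D3(BJ)/def2-SVP in the gas phase for the 4-bromophenyl member, 2.3 kcal/mol, is higher than that for the trifluoromethyl member, 0.5 kcal/mol. As for the size of the difference, the blind forecast of 3.0 kcal/mol for the gap by which the trifluoromethyl member would lie below the other, both barriers taken in electronic energy above the separated molecules at ωB97M-V/def2-TZVP//B3LYP-D3(BJ)/def2-SVP in the gas phase, came out 1.2 kcal/mol too large, which counts as a hit. In the calculation, the barrier in electronic energy above the separated molecules at ωB97M-V/def2-TZVP//B3LYP-D3(BJ)/def2-SVP in the gas phase of the 4-bromophenyl member lies 1.8 kcal/mol above that of the trifluoromethyl member.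

Now the two transition states, bond by bond. By bond order is meant the Wiberg bond order in the IAO basis, at B3LYP-D3(BJ)/def2-SVP. Start at O5, the oxygen on C7, with its new bond O5-C1. The two members are about the same in the O5-C1 distance and the share of its change in bond order that O5-C1 has made, all at the transition state.

The other new bond, C9-O3, stands at the ketene end, two bonds along from C7. In the optimised structures, C9-O3 at the transition state of the trifluoromethyl member, 1.84 Å, is shorter than that bond at the transition state of the 4-bromophenyl member, 1.92 Å. On bond order, the share of its change in bond order that C9-O3 has made at the transition state of the 4-bromophenyl member, 32%, is smaller than that at the transition state of the trifluoromethyl member, 38%.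

Now each member on its own. In the trifluoromethyl member, O5-C1 at the transition state of the trifluoromethyl member, 2.27 Å, is longer than C9-O3, 1.84 Å. At the transition state of the trifluoromethyl member, O5-C1 is less advanced than C9-O3. For the 4-bromophenyl member, C9-O3 at the transition state of the 4-bromophenyl member, 1.92 Å, is shorter than O5-C1, 2.25 Å. Along the path, the transition state is early in both members. For where the step ends, the reaction energy in electronic energy between the separate, relaxed molecules of the two sides at ωB97M-V/def2-TZVP//B3LYP-D3(BJ)/def2-SVP in the gas phase for the trifluoromethyl member, -29.1 kcal/mol, and that for the 4-bromophenyl member, -29.4 kcal/mol, are about the same.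

Does the C9-O3 distance at the transition state go along with the barrier in this pair?

In this pair the lower barrier in electronic energy above the separated molecules at ωB97M-V/def2-TZVP//B3LYP-D3(BJ)/def2-SVP in the gas phase goes with the shorter C9-O3 distance at the transition state.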